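Take a look at the groups around the reacting atoms, and keep the reaction in front of you: `C1CC1[C:8]1=[CH:7][CH2:2][C:3](=[O:1])[CH2:9]1>>[O+:1]#[C-:3].C1CC1[C:8]([CH:7]=[CH2:2])=[CH2:9]`. On the left stands a five-membered ring that holds a ketone. What sits on the carbonyl carbon C3? The oxygen O1 and two ring methylenes, C2 and C9. The two remaining ring atoms, C7 and C8, share a double bond. C7 carries one hydrogen and is bonded to C2. C8 carries the cyclopropyl group and is bonded to C9, so the cyclopropyl group stands right next to one of the two methylenes on C3. Does that three-membered ring change as drawn? It does not: its three carbons stay bonded to one another on both sides of the arrow, and it stays on C8.

Now, what has to happen to get from the ring to the two products? C3 leaves with O1 as carbon monoxide, so both ring bonds at C3 must go: C2-C3 breaks and C9-C3 breaks. What stays behind is an open chain of four carbons, C2, C7, C8 and C9, in that order. How do those four carbons end up bonded? C2-C7 rises to a double bond, C8-C9 rises to a double bond, and C7-C8 drops to a single bond. The double bond in the middle of the chain has given way to two at its ends, and C2 and C9 are now the methylene ends of a diene with the cyclopropyl group on the inner carbon C8. Meanwhile, C3-O1 is double on the left of the arrow and triple on the right. Notice that no pair of atoms acquires a new bond here: each change is a break or a change of order.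

How high is the saddle point on this path? Energies are electronic, at B3LYP-D3(BJ)/def2-SVP; the barrier is counted from the minimum at the reactant end of the path; each number in a solvent rests on single points at the gas-phase geometries and is set against the gas phase; 0.5 kcal/mol or less counts as about the same. For the loss of carbon monoxide from this ring, the calculation finds a barrier of 54.4 kcal/mol in the gas phase. For acetonitrile, the conductor-like model raises the barrier by 2.2 kcal/mol; SMD raises it by 4.1 kcal/mol. For toluene, the conductor-like model raises the barrier by 1.3 kcal/mol; SMD raises it by 3.2 kcal/mol. Acetonitrile leaves the barrier 0.9 kcal/mol above where toluene leaves it, both in the conductor-like model. The charges are IAO charges. The labelled atoms are the carbonyl carbon C3 with its oxygen O1, the ring methylenes C2 and C9, and the alkene carbons C7 and C8; at them C2-C3 and C9-C3 break, C2-C7 and C8-C9 rise to double bonds, C7-C8 drops to a single bond, and C3-O1 goes from a double bond to the triple bond of carbon monoxide. The labelled atoms bear 0.41 e less charge, whatever its sign, at the transition state than at the reactant end of the path. In every 100 steps computed alike whose labelled atoms bear over 0.10 e less charge, signs aside, at the transition state, acetonitrile in the conductor-like model lowers the barrier in 31, raises it in 33 and leaves it about the same in 36: this step belongs to the 33 with the higher barrier; in SMD acetonitrile raises this step's barrier.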